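Student: Which bonds have to be made and broken in `N#[C:7]/[C:9](O)=[CH:5]\[OH:1]>>O[C:9]#[CH:5].N#[C:7][OH:1]`?

Tutor: A carbon-oxygen bond forms, a carbon-carbon bond breaks, a carbon-oxygen bond breaks and a carbon-carbon double bond becomes a triple bond: this step and the other members of its class, steps that start from one molecule, taken from a public data set and computed anew, share this pattern of bonds. The class takes in which changing bonds share an atom and leaves out all else in a structure; in size the members go up to 10 non-hydrogen atoms. Now the same changes by their labels. O1-C7 has to form: O1 is the oxygen of a hydroxyl group, and C7 is the carbon of the cyano group. C9-C7 has to break, and this is the bond that holds the cyano group on the alkene. C5-O1 has to break as well, and this is the bond that holds the O1 hydroxyl group on the other alkene carbon. C9 and C5 are the two carbons of the double bond, and C9-C5 rises to a triple bond. The reactant is a single molecule. C9 bears the cyano group and a second hydroxyl group, and C5 bears O1 and one hydrogen. As drawn, the cyano group and the O1 hydroxyl group stand on the same side of the double bond. At the saddle point, O1, C7, C9 and C5 make up a ring of four atoms. Two molecules come out of the one: an alkyne with the new triple bond between C9 and C5, a hydroxyl group on C9 and a hydrogen on C5, and cyanic acid, in which C7 now bears O1 in place of C9. The two barriers are taken from the minimum at the reactant end of the path; one level serves throughout, B3LYP-D3(BJ)/def2-SVP in the gas phase, for geometries and harmonic frequencies too; in this class one molecule passes through the saddle point. No vibration is ever at rest; what all of them keep at absolute zero is the zero-point energy, and its change enters the barrier. This step's barrier goes from 87.9 kcal/mol in electronic energy to 85.4 kcal/mol with zero-point energy: by -2.5 kcal/mol. 78 of this class's steps give a median correction of -3.4 kcal/mol; their middle four fifths span -4.2 kcal/mol to -2.4 kcal/mol; the step told here lies inside that range. For a further step of the class: its electronic barrier less 3.4 kcal/mol, margin 1.0 kcal/mol: enough in at least four of five counted steps. Here: 84.5 kcal/mol with the median correction, 85.4 kcal/mol by the calculation: 0.9 kcal/mol apart, inside the margin.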